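Start with what is drawn. The reactant `C=[C:6](O)[CH:3](C)[NH:1][CH2:9]O` is an open chain. C3 carries a methyl group and sits between the amine nitrogen N1 and the enol carbon C6. C6 bears a hydroxyl group and a terminal methylene group. On the other side of N1 stands C9, which holds a hydroxyl group of its own and the hydrogen H9. The products are `C[CH-:3]/[NH+:1]=[CH:9]\O` and `[H]/[O+]=[CH:6]/[CH2-]`, each drawn with one formal positive and one formal negative charge. To get from one side to the other, C9-H9 breaks, C6-H9 forms and C3-C6 breaks, so the chain comes apart into two fragments while H9 changes carbon.

What would one make of this from the drawings alone? The forecaster reasoned that both fragments are charge-separated (a mistake for the smaller fragment, which is ordinary vinyl alcohol drawn in a minor resonance form) and that they should therefore lie high above the neutral reactant. With no solvent to help, it expected a transition state that comes late and looks like the separated fragments. The forecaster thought that the hydroxyl group on C6 and the lone pair on N1 would ease the transfer of H9, but it expected that they could not make up for the separation of charge. A very high barrier was expected for that reason. On the sequence, the forecaster argued that H9 must start to leave C9 before C6 could take it up, with the lone pair on N1 pushing it out. It expected C9-H9 to change ahead of C6-H9, and it pictured the new bond and the loss of C3-C6 as a second phase through the same transition state.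

Now to the computed path. Two conventions are needed: bond orders are Wiberg bond orders in the IAO basis and charges are IAO charges, and barriers are counted from the minimum at the reactant end of the path; unless something else is named they are given in electronic energy, in the gas phase, at B3LYP-D3(BJ)/def2-SVP.

The place to look on the way up is H9 and its two carbon neighbours, alongside the bond that ties C3 to C6: at 25% of the stretch of the path in which the bonds change the electronic energy at B3LYP-D3(BJ)/def2-SVP in the gas phase is 49.5 kcal/mol above the minimum at the reactant end of the path, with C6-H9 at 1.77 Å (bond order 0.12), C3-C6 at 1.98 Å (0.73), C9-H9 at 1.14 Å (0.82).

Where does the top of the path lie? The transition state lies at 50% of the stretch of the path in which the bonds change. The climb to that point is a barrier in electronic energy above the minimum at the reactant end of the path at B3LYP-D3(BJ)/def2-SVP in the gas phase that comes to 73.5 kcal/mol. A single-point refinement on the same geometry yields a barrier in electronic energy above the minimum at the reactant end of the path at ωB97M-V/def2-TZVP//B3LYP-D3(BJ)/def2-SVP in the gas phase that comes to 83.2 kcal/mol. As for the height, the blind forecast of 52.0 kcal/mol for the barrier in electronic energy above the minimum at the reactant end of the path at B3LYP-D3(BJ)/def2-SVP in the gas phase was 21.5 kcal/mol too low.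

Past the top, the same three contacts are worth a second look, now with the two fragments in mind: at 76% of the stretch of the path in which the bonds change the electronic energy at B3LYP-D3(BJ)/def2-SVP in the gas phase is 67.7 kcal/mol above the minimum at the reactant end of the path, with C6-H9 at 1.12 Å (bond order 0.84), C3-C6 at 2.37 Å (0.15), C9-H9 at 1.89 Å (0.10).

How do the three bonds stand relative to each other along the way? For the new bond to H9, C6-H9 reaches half of its change at 40% of the stretch of the path in which the bonds change. For the old one, C9-H9 reaches half of its change at 40% of that stretch. For the carbon-carbon bond, C3-C6 reaches half of its change at 44% of that stretch. Turning to the sequence: the blind forecast that C9-H9 would change before C6-H9 along the path stays open: the calculation does not settle it.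

The forecast that the path would run in two stages does not hold: the path has a single stage. On the position of the transition state, the forecast that the transition state would be late holds: judged by how far the bond changes have come, the transition state is late.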